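Which bonds have to be made and which have to be broken in the step `[Cl:6][C:5][Cl:9].c1ccc([C:2]#[C:3]C2OCCO2)cc1>>c1ccc([C:2]2=[C:3](C3OCCO3)[C@@:5]2([Cl:6])[Cl:9])cc1`, read from left to right?

The bonds to be made are C5-C2 and C5-C3, and C5 is the atom common to both. The step drawn here, read from left to right, is an addition of a singlet carbene to an alkyne (a cyclopropene forms).

On the left stand two molecules. The first, `[Cl:6][C:5][Cl:9]`, is dichlorocarbene, with C5 as its carbon and Cl6 and Cl9 as its two chlorine atoms. The second, `[C:2](#[C:3]C1OCCO1)c1ccccc1`, is an alkyne whose triple bond joins C2 and C3. C2 carries a phenyl ring. C3 carries a five-membered dioxolane ring, a cyclic acetal with two oxygen atoms and three carbon atoms, and the bond from C3 goes to the ring carbon that lies between the two oxygen atoms.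

On the right stands one molecule, `[Cl:6][C:5]1([Cl:9])[C:2](c2ccccc2)=[C:3]1C1OCCO1`, a cyclopropene with a three-membered carbon ring. C5 is bonded to two atoms on the left and to four on the right. C2-C3 is a double bond on the right, where the alkyne has a triple bond, so one of the three bonds between these two atoms is gone. No atom is lost from either molecule: every atom of the two reactants appears in the one product, and no connection between two atoms is cut.

In this class two molecules become one; everything here is at B3LYP-D3(BJ)/def2-SVP in the gas phase, the geometries and harmonic frequencies too; both reaction energies are differences between the separate, relaxed molecules of the two sides, product side less reactant side. A correction of +3.6 kcal/mol leads from this step's reaction energy of -77.3 kcal/mol in electronic energy to -73.7 kcal/mol with zero-point energy. Zero-point energy is what vibrations hold even at absolute zero; two molecules end as one, so free motion has turned into further vibrations, and the product side holds more zero-point energy. Across all classes, over 22,029 computed steps in which two molecules become one (none larger than 28 non-hydrogen atoms), the corrections have their median at +4.5 kcal/mol; +3.4 kcal/mol to +5.6 kcal/mol holds four in five; where no class is known, add 4.5 kcal/mol to the electronic reaction energy and keep a margin of 1.1 kcal/mol. That margin comes from the classes counted, most of them cycloadditions, and holds less often outside them. Counting this class alone, 239 steps give a median correction of +3.7 kcal/mol, four in five between +3.4 kcal/mol and +3.9 kcal/mol; the step told here stands inside that range. On a further step of the class the estimate of the reaction energy with zero-point energy is its electronic reaction energy plus 3.7 kcal/mol, give or take 0.3 kcal/mol, that range's farthest reach from its median; neither margin says how accurate a reaction energy is at this level: each measures the spread of the correction. For this step the coarser estimate is -72.8 kcal/mol, the computed value -73.7 kcal/mol: 0.9 kcal/mol away, inside the coarser rule's margin of 1.1 kcal/mol. The class's rule on this step: -77.3 kcal/mol plus 3.7 kcal/mol gives -73.6 kcal/mol, 0.1 kcal/mol from the computed -73.7 kcal/mol, inside the class's margin of 0.3 kcal/mol; here the class's rule comes nearer. This step's electronic reaction energy is better taken from ωB97M-V/def2-TZVP, which on the same geometries gives -71.3 kcal/mol.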